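Start with what the drawing shows. In `FC(F)[c:6]1[cH:7][cH:1][cH:13][c:10]([O:4][CH2:9][CH:3]=[CH2:5])[cH:11]1` an allyl group hangs on the ring through O4: O4 is bonded to the ring carbon C10 and to the methylene C9, and C9 continues to C3 and the terminal C5. Next to C10 in the ring stand C13 and C11, each bearing a hydrogen. The difluoromethyl group sits on C6, the ring neighbour of C11 on the other side. In the product `FC(F)[C:6]1=[CH:11][C:10](=[O:4])[C@H:13]([CH2:5][CH:3]=[CH2:9])[CH:1]=[CH:7]1` the allyl group has moved to carbon. C13-C5 forms and O4-C9 breaks. C10-O4 rises to a double bond, C9-C3 rises to a double bond, and C3-C5 drops to a single bond. C13 now carries both a hydrogen and the allyl chain, so the ring is drawn as a cyclohexadienone. The saddle point located for this step has a chair shape.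

How high is the climb, and which number do we mean when we ask that? A convention comes before any figure: unless something else is named, an energy here is an electronic energy at ωB97M-V/def2-TZVP on geometries from B3LYP-D3(BJ)/def2-SVP in the gas phase, and a barrier is counted from the reactant at its lowest located minimum. For this saddle point the calculation gives a barrier of 40.0 kcal/mol in electronic energy above the reactant at its lowest located minimum at ωB97M-V/def2-TZVP//B3LYP-D3(BJ)/def2-SVP in the gas phase.

What does vibration do to that figure? Here going from electronic energy to electronic energy with zero-point energy at B3LYP-D3(BJ)/def2-SVP in the gas phase lowers the barrier, counted from the reactant at its lowest located minimum, by 1.5 kcal/mol. The corresponding value is a barrier of 38.5 kcal/mol in electronic energy with zero-point energy above the reactant at its lowest located minimum at ωB97M-V/def2-TZVP//B3LYP-D3(BJ)/def2-SVP in the gas phase.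

The enthalpy of activation is the heat content of the saddle point minus that of the starting material, thermal terms included. On that step of the ladder, going from electronic energy to enthalpy at B3LYP-D3(BJ)/def2-SVP in the gas phase lowers the barrier, counted from the reactant at its lowest located minimum, by 1.8 kcal/mol, and the outcome is a barrier of 38.2 kcal/mol in enthalpy above the reactant at its lowest located minimum at ωB97M-V/def2-TZVP//B3LYP-D3(BJ)/def2-SVP in the gas phase.

Next comes the free energy, where going from electronic energy to free energy (harmonic, 1 atm) at B3LYP-D3(BJ)/def2-SVP in the gas phase moves the barrier, counted from the reactant at its lowest located minimum, by 0.7 kcal/mol, which counts as about the same. The computed value is a barrier of 39.3 kcal/mol in free energy (harmonic, 1 atm) above the reactant at its lowest located minimum at ωB97M-V/def2-TZVP//B3LYP-D3(BJ)/def2-SVP in the gas phase.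

From where is all this counted? Following the path back from the saddle point leads to a minimum of its own, and from it one finds a barrier of 39.8 kcal/mol in electronic energy above the minimum at the reactant end of the path at ωB97M-V/def2-TZVP//B3LYP-D3(BJ)/def2-SVP in the gas phase.

What remains is how the soft vibrations are handled and which standard state is chosen. With both settings changed, the same saddle point has a barrier of 39.0 kcal/mol in free energy (low modes after Grimme, 1 M) above the reactant at its lowest located minimum at ωB97M-V/def2-TZVP//B3LYP-D3(BJ)/def2-SVP in the gas phase.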